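`[CH3:6][OH:4].c1ccc(/[N:7]=[CH:9]/c2ccncc2)cc1>>[CH2:6]=[O:4].c1ccc([NH:7][CH2:9]c2ccncc2)cc1`

`[CH3:6][OH:4].c1ccc(/[N:7]=[CH:9]/c2cccnc2)cc1>>[CH2:6]=[O:4].c1ccc([NH:7][CH2:9]c2cccnc2)cc1`

Taken from left to right as drawn, the one reaction is an uncatalysed transfer of two hydrogens from an alcohol to an imine and so is the other.

A single change separates the two structures: the place of the ring nitrogen in the pyridyl group on C9. In the 4-pyridyl member that nitrogen stands para to the ring carbon bonded to C9; in the 3-pyridyl member it stands meta to that carbon. The rest of the account applies to both members. The left-hand side holds two molecules: methanol, in which C6 bears H6 and O4 bears H4, and an imine, in which C9 bears the pyridyl group and N7 bears a phenyl ring. The right-hand side also holds two molecules: formaldehyde, built on C6 and O4, and a secondary amine, built on C9 and N7. Two bonds stand on the right-hand side that are absent from the left-hand side: H6-C9 and H4-N7. Two bonds of the left-hand side are gone: H6-C6 and O4-H4. C6-O4 rises to a double bond, and C9-N7 drops to a single bond. On each side of either reaction the pyridyl group sits directly on C9, one of the atoms whose bonds change, and its ring nitrogen lies further off, within the ring.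

Two reaction energies within 1.0 kcal/mol of each other are too close to call; otherwise the more negative one is named as the lower; the four reaction energies are electronic energies, computed for the gas phase; for both members the reaction energy is taken between the separate, relaxed molecules of the two sides, right-hand side less left-hand side; reactants and products keep the structures optimised at B3LYP-D3(BJ)/def2-SVP, at whichever level their energy is computed.

Taken at B3LYP/def2-SVP, the reaction energy is 0.8 kcal/mol in the 4-pyridyl member's case and 1.9 kcal/mol in the 3-pyridyl member's; the two differ by 1.1 kcal/mol, with the 4-pyridyl member the lower.

At B3LYP-D3(BJ)/def2-SVP the 4-pyridyl member shows a reaction energy of -1.6 kcal/mol, the 3-pyridyl member one of -0.5 kcal/mol: a difference of 1.1 kcal/mol, and the 4-pyridyl member lies lower.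

On paper, the 3-pyridyl member's reaction forwards and the 4-pyridyl member's backwards add up to an exchange, whose energy is the 3-pyridyl member's reaction energy less the 4-pyridyl member's.

The step from B3LYP/def2-SVP to B3LYP-D3(BJ)/def2-SVP changes the reaction energy of the 4-pyridyl member by -2.4 kcal/mol and that of the 3-pyridyl member by -2.4 kcal/mol; the difference is +1.1 kcal/mol both times: unchanged to the tenth.

The count for this class covers 166 pairs built from 154 reactions: a reaction energy shifts by 0.5 kcal/mol in the median, a difference by 0.2 kcal/mol (sizes only); eight in ten differences change by 0.6 kcal/mol at most; ranking is possible at B3LYP/def2-SVP for 115 pairs: at B3LYP-D3(BJ)/def2-SVP the ranking comes out the same in 107, opposite in none, too close to call in 8; this pair is part of that count.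

Looking ahead to the next pair of this class, the difference at B3LYP-D3(BJ)/def2-SVP can be put equal to the one at B3LYP/def2-SVP, a rule that is off by 0.6 kcal/mol or less eight times out of ten; in 107 of the 115 ranked pairs the lower member stays the same; single reaction energies are shifted at least twice as much, 0.5 kcal/mol against 0.2 kcal/mol in the median; what is measured is the change of level, not the error of either level.

The rule holds exactly here: the difference is the same to the tenth at both settings; the ranking is the same both times: the 4-pyridyl member lies lower at B3LYP/def2-SVP and at B3LYP-D3(BJ)/def2-SVP.

How often such an estimate holds was counted on some computed cases of the class; for further cases it may hold less often.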